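In `N#Cc1ccc([C:6]#[N+:2][O-:5])cc1.c1cncc([CH:1]=[CH2:9])c1>>N#Cc1ccc([C:6]2=[N:2][O:5][C@H:1](c3cccnc3)[CH2:9]2)cc1` two bonds have to form, C6-C9 and O5-C1. No bond is drawn as broken outright. C9-C1 drops to a single bond. C6-N2 is drawn triple on the left and double on the right. N2-O5 stands single on both sides as drawn, with the formal charges on N2 and O5 gone on the right. C6 carries the benzene ring with its cyano group, C1 carries the pyridine ring, and C9 is the methylene end of the vinyl group. On the right, C6, N2, O5, C1 and C9 make up a five-membered ring.

The step drawn here, read from left to right, is a 1,3-dipolar cycloaddition of a nitrile oxide to an alkene.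

At the saddle point the reacting atoms form a ring of five atoms. That saddle point and the minima on both sides were optimised at B3LYP-D3(BJ)/def2-SVP in the gas phase, and every other level here is a single point on those geometries.

What has to be known before any number is trusted? How high does this saddle point stand above the two separate molecules, and how far does that height depend on the level named beside it? The level is B3LYP-D3(BJ)/def2-SVP in the gas phase and the energies are given in electronic energy, unless something else is named; a barrier is counted from the separated molecules.

What, to begin with, does the dispersion term do? At B3LYP-D3(BJ)/def2-SVP, in electronic energy, the D3(BJ) dispersion term lowers the barrier, counted from the separated molecules, by 7.3 kcal/mol. Keep that term and ask about the basis set alone: going from B3LYP-D3(BJ)/def2-SVP to B3LYP-D3(BJ)/def2-TZVP//B3LYP-D3(BJ)/def2-SVP, in electronic energy in the gas phase, raises the barrier, counted from the separated molecules, by 2.3 kcal/mol. As for a change of functional with the basis set kept, going from B3LYP-D3(BJ)/def2-SVP to PBE0-D3(BJ)/def2-SVP//B3LYP-D3(BJ)/def2-SVP, in electronic energy in the gas phase, moves the barrier, counted from the separated molecules, by 0.5 kcal/mol, which counts as about the same. With functional and basis set both changed, going from B3LYP-D3(BJ)/def2-SVP to ωB97M-V/def2-TZVP//B3LYP-D3(BJ)/def2-SVP, in electronic energy in the gas phase, raises the barrier, counted from the separated molecules, by 5.1 kcal/mol. And for a further change of functional on the original basis set, going from B3LYP-D3(BJ)/def2-SVP to ωB97X-D/def2-SVP//B3LYP-D3(BJ)/def2-SVP, in electronic energy in the gas phase, raises the barrier, counted from the separated molecules, by 4.1 kcal/mol.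

What, then, are the barriers themselves, level by level? The barrier in electronic energy above the separated molecules in the gas phase, always with the saddle point and the minima on both sides as optimised at B3LYP-D3(BJ)/def2-SVP, comes to 6.7 kcal/mol at B3LYP-D3(BJ)/def2-SVP, 14.0 kcal/mol at B3LYP/def2-SVP, 9.0 kcal/mol at B3LYP-D3(BJ)/def2-TZVP, 7.2 kcal/mol at PBE0-D3(BJ)/def2-SVP, 11.8 kcal/mol at ωB97M-V/def2-TZVP and 10.8 kcal/mol at ωB97X-D/def2-SVP.

The other end of the step still has to be asked about, at the same six levels. What lies between the two sides of the drawn reaction? The calculation starts from a reaction energy in electronic energy between the separate, relaxed molecules of the two sides at B3LYP-D3(BJ)/def2-SVP in the gas phase that comes to -42.7 kcal/mol. Next stand a reaction energy in electronic energy between the separate, relaxed molecules of the two sides at B3LYP/def2-SVP//B3LYP-D3(BJ)/def2-SVP in the gas phase that comes to -35.7 kcal/mol and a reaction energy in electronic energy between the separate, relaxed molecules of the two sides at B3LYP-D3(BJ)/def2-TZVP//B3LYP-D3(BJ)/def2-SVP in the gas phase that comes to -38.4 kcal/mol. Beside them stands a reaction energy in electronic energy between the separate, relaxed molecules of the two sides at PBE0-D3(BJ)/def2-SVP//B3LYP-D3(BJ)/def2-SVP in the gas phase that comes to -49.6 kcal/mol. Closing the row are a reaction energy in electronic energy between the separate, relaxed molecules of the two sides at ωB97M-V/def2-TZVP//B3LYP-D3(BJ)/def2-SVP in the gas phase that comes to -50.4 kcal/mol and a reaction energy in electronic energy between the separate, relaxed molecules of the two sides at ωB97X-D/def2-SVP//B3LYP-D3(BJ)/def2-SVP in the gas phase that comes to -50.0 kcal/mol.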